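We have three bonds to watch on this board, and here they are in the drawn reaction, `O=[N+]([O-])c1cccc(C[C:3]#[CH:8])c1.C[S:4][OH:9]>>C[S@@:4](/[CH:8]=[CH:3]/Cc1cccc([N+](=O)[O-])c1)=[O:9]`: C3-H9 forms, C8-S4 forms, O9-H9 breaks. Let us walk through the atoms. H9 starts on O9 of the small partner and ends on C3, the alkyne carbon that carries the methylene link to the nitro-bearing ring. S4 keeps its methyl group and takes on C8, the terminal alkyne carbon. O9 stays on S4 as the sulfoxide oxygen.

As drawn, from left to right, this step is a syn addition of a sulfenic acid to an alkyne over five centres, giving the vinyl sulfoxide.

Now let us put our questions on the board. How high is the climb to this one saddle point? How far does that number move when we change the kind of energy? How far does it move when we change the level on the same structures?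

We need a reference to begin with: the level is ωB97M-V/def2-TZVP//B3LYP-D3(BJ)/def2-SVP in the gas phase, the energies are given in electronic energy and a barrier is counted from the separated molecules, unless something else is named. On that footing the step has a barrier of 14.0 kcal/mol in electronic energy above the separated molecules at ωB97M-V/def2-TZVP//B3LYP-D3(BJ)/def2-SVP in the gas phase.

Let us go from one kind of energy to the next. With zero-point energy brought in, the saddle point has a barrier of 12.9 kcal/mol in electronic energy with zero-point energy above the separated molecules at ωB97M-V/def2-TZVP//B3LYP-D3(BJ)/def2-SVP in the gas phase. Enthalpy is our next stop, and there the step has a barrier of 12.3 kcal/mol in enthalpy above the separated molecules at ωB97M-V/def2-TZVP//B3LYP-D3(BJ)/def2-SVP in the gas phase. Free energy comes next, and the calculation gives a barrier of 26.2 kcal/mol in free energy (harmonic, 1 atm) above the separated molecules at ωB97M-V/def2-TZVP//B3LYP-D3(BJ)/def2-SVP in the gas phase.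

Now the soft vibrations need a word. The treatment of low modes after Grimme gives each vibration an entropy between that of a harmonic oscillator and that of a free rotor, nearer the rotor the softer the vibration, and it leaves zero-point energy and enthalpy harmonic. With that treatment the step has a barrier of 26.7 kcal/mol in free energy (low modes after Grimme, 1 atm) above the separated molecules at ωB97M-V/def2-TZVP//B3LYP-D3(BJ)/def2-SVP in the gas phase.

The standard state is our remaining change of this sort. The harmonic treatment then gives a barrier of 24.3 kcal/mol in free energy (harmonic, 1 M) above the separated molecules at ωB97M-V/def2-TZVP//B3LYP-D3(BJ)/def2-SVP in the gas phase. The treatment after Grimme gives a barrier of 24.8 kcal/mol in free energy (low modes after Grimme, 1 M) above the separated molecules at ωB97M-V/def2-TZVP//B3LYP-D3(BJ)/def2-SVP in the gas phase.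

Let us hold the geometries still and turn to the level. Level after level on the same structures (the saddle point and the minima on both sides, from B3LYP-D3(BJ)/def2-SVP), the barrier in electronic energy above the separated molecules in the gas phase reads 7.8 kcal/mol at B3LYP-D3(BJ)/def2-SVP, 15.1 kcal/mol at B3LYP/6-31G(d), 12.7 kcal/mol at ωB97X-D/def2-SVP and 14.0 kcal/mol at ωB97M-V/def2-TZVP. We can also set two of these beside the level that produced the geometries. With B3LYP-D3(BJ)/def2-SVP as the reference, B3LYP/6-31G(d)//B3LYP-D3(BJ)/def2-SVP gives a barrier, counted from the separated molecules, that is 7.3 kcal/mol higher, in electronic energy in the gas phase. With B3LYP-D3(BJ)/def2-SVP as the reference, ωB97X-D/def2-SVP//B3LYP-D3(BJ)/def2-SVP gives a barrier, counted from the separated molecules, that is 4.9 kcal/mol higher, in electronic energy in the gas phase.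

Where does the step lead, once the vinyl sulfoxide stands on the board? The step shows a -15.0 kcal/mol reaction energy in electronic energy between the minima at the two ends of the path at B3LYP-D3(BJ)/def2-SVP in the gas phase. The step also shows a -24.7 kcal/mol reaction energy in electronic energy between the minima at the two ends of the path at ωB97M-V/def2-TZVP//B3LYP-D3(BJ)/def2-SVP in the gas phase.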